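`N#C[C:11]1=[CH:8][C@@H:2]2[CH:5]=[CH:9][C@@:7]1(Cl)[CH2:1][CH2:6]2`

A chlorine sits on C7 and a cyano group on C11, the carbon next to it, in the step `N#C[C:11]1=[CH:8][C@@H:2]2[CH:5]=[CH:9][C@@:7]1(Cl)[CH2:1][CH2:6]2>>N#C[c:11]1[c:7](Cl)[cH:9][cH:5][cH:2][cH:8]1.[CH2:6]=[CH2:1]`. The step drawn here, read from left to right, is a retro-Diels-Alder loss of an alkene from a bicyclooctadiene to an arene.

What is the molecule on the left? It is a bicyclic skeleton of eight ring carbons with C2 and C7 as its bridgeheads, joined by three bridges of two carbons each: C8 and C11, C5 and C9, C6 and C1. The first two of these bridges are drawn with a double bond, the third with a single bond. The bridgehead C2 carries one hydrogen, and C1 and C6 are methylene carbons.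

What stands on the right? There are two molecules: ethene, made up of C1 and C6, and ortho-chlorobenzonitrile, whose ring is made up of C7, C9, C5, C2, C8 and C11.

Which bonds are gone? C7-C1 and C2-C6 break, and these two bonds are what ties the methylene bridge to the bridgeheads.

Which bonds are new? No bond joins two atoms that were unbonded on the left. C6-C1 rises to a double bond. C7-C9, C7-C11, C5-C2 and C2-C8 gain double-bond character. C9-C5 and C8-C11, double as drawn on the left, are ring bonds of the arene on the right.

The comparison is of electronic energies in the gas phase; one set of geometries, optimised at B3LYP-D3(BJ)/def2-SVP, serves both levels; by reaction energy is meant the difference between the separate, relaxed molecules of the two sides. This step's reaction energy is 0.2 kcal/mol at M06-2X/def2-TZVP and 3.5 kcal/mol at ωB97M-V/def2-TZVP, a shift of +3.3 kcal/mol. For this class (174 counted steps), the same change of level shifts the reaction energy by +3.3 kcal/mol in the median, by +2.9 kcal/mol to +3.8 kcal/mol in eight of ten; among those counted, this step lies inside that span. With a further step of this class in hand, the class's rule gives that step's reaction energy at ωB97M-V/def2-TZVP as the one at M06-2X/def2-TZVP plus 3.3 kcal/mol, usually to within 0.5 kcal/mol, that span's farthest reach from its median; the margin is on the shift between the two levels alone, not on how accurate either level is. On this step 0.2 kcal/mol plus 3.3 kcal/mol gives 3.5 kcal/mol, which is the value computed at ωB97M-V/def2-TZVP to the tenth; the rule aside, 3.3 kcal/mol separates the value at M06-2X/def2-TZVP from the value at ωB97M-V/def2-TZVP.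

How often such an estimate holds was counted on some computed cases of the class; for further cases it may hold less often.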